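What sits on or next to the reacting atoms in `c1ccc2c(C(=O)N(C2=O)c2ccc(c(OC[CH:3]=[CH2:7])[c:9]2)CCc2ccc(cc2)C[C@H](C(=O)O)CC)c1>>O1c2c(CCc3ccc(C[C@H](C(=O)O)CC)cc3)ccc(N3C(=O)c4c(cccc4)C3=O)[c:9]2[CH2:7][CH:3]C1`? C9 is the ring carbon with the open valence. One of its ring neighbours bears the phthalimide nitrogen, and the other bears the ether oxygen. That oxygen is joined through a methylene to C3, and C3 is double-bonded to the terminal carbon C7. The reaction is a six-membered ring closure by an aryl radical onto an allyl group. Which bonds must change? C7-C9 forms, and C7-C3 falls to a single bond. The open valence stands on C3 in the product.

What could anyone estimate from the structures alone? The forecaster reasoned that an aryl radical would be very reactive. A strongly exothermic closure should have an early transition state, with the forming bond remaining long. The forecaster expected a low intrinsic barrier for addition to a terminal alkene. The forecaster thought the short tether would have to twist for the radical to reach C7, and that this would add to the barrier.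

Those are only expectations, and the forming bond is the first thing to establish. The saddle point shows a C7-C9 distance of 2.34 Å at the saddle. For that distance, the guess of 2.31 Å for C7-C9 turned out 0.03 Å too short. What of the alkene bond? The reactant has C7-C3 measuring 1.33 Å at the reactant end, and the transition state has C7-C3 of length 1.35 Å in the transition state. The ring-closed structure has a C7-C9 separation of 1.51 Å at the path's product end, with a C7-C3 separation of 1.48 Å at the product end of the path.

How high does the barrier lie, then? For what follows, counting starts at the reactant-side minimum, with gas-phase electronic energy. Behind the energies and coordinates stands a neural network potential, OrbMol v2. The computation gives a barrier that comes to 3.6 kcal/mol. The blind guess of 7.5 kcal/mol for the barrier turned out 3.9 kcal/mol too high. Where does the step come out? The closure carries a -41.2 kcal/mol reaction energy between the minima at either end. The path was traced from one initial conformer. The potential mimics ωB97M-V with def2-TZVPD.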